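`Clc1ccc([N:7]=[N+:1]=[N-:3])cc1.c1cc([C:9]#[CH:4])co1`

Both reactions join the same alkyne, `[CH:4]#[C:9]c1ccoc1`, with its furan ring on C9 and a hydrogen on C4, to an azide chain N7-N1-N3. In both, two new bonds, N7-C9 and N3-C4, close a triazole ring of five atoms. The 4-chlorophenyl member is drawn as `Clc1ccc([N:7]=[N+:1]=[N-:3])cc1.c1cc([C:9]#[CH:4])co1>>Clc1ccc(-[n:7]2[n:1][n:3][cH:4][c:9]2-c2ccoc2)cc1`, and the methylsulfonyl member as `CS(=O)(=O)[N:7]=[N+:1]=[N-:3].c1cc([C:9]#[CH:4])co1>>CS(=O)(=O)[n:7]1[n:1][n:3][cH:4][c:9]1-c1ccoc1`. One thing differs: the group on N7. In one reaction N7 is bonded to a ring carbon of the 4-chlorophenyl group, in the other to the sulfur of the methylsulfonyl group. The change therefore sits directly on an atom that gains a bond, while N3 stands at the other end of the azide chain. What does this exchange do to the barrier? What happens at N7-C9, the bond at the substituted nitrogen, and what happens at N3-C4?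

For the energies, what follows is electronic energy at ωB97M-V/def2-TZVP on geometries from B3LYP-D3(BJ)/def2-SVP in the gas phase, with each barrier counted from the separated molecules, wherever nothing else is named. In the calculation, going from the methylsulfonyl member to the 4-chlorophenyl member lowers the barrier in electronic energy above the separated molecules at ωB97M-V/def2-TZVP//B3LYP-D3(BJ)/def2-SVP in the gas phase by 1.9 kcal/mol, from 20.8 kcal/mol to 18.9 kcal/mol.

Each member's transition state holds N7, N1, N3, C4 and C9 in a ring of five atoms. The bond to ask about at the changed nitrogen is N7-C9, and then N3-C4. N3-C4 at the transition state of the methylsulfonyl member, 2.04 Å, is shorter than N7-C9, 2.32 Å. Turning to the other member, N7-C9 at the transition state of the 4-chlorophenyl member, 2.33 Å, is longer than N3-C4, 2.06 Å.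

How far along the path do these structures stand, and how far has each new bond come? Progress in a bond can be read from its bond order, and by bond order is meant the Wiberg bond order in the IAO basis, at B3LYP-D3(BJ)/def2-SVP. The transition state is early in both members. Set side by side, the two members are about the same in the N7-C9 distance, the N3-C4 distance, the share of its change in bond order that N7-C9 has made and the share of its change in bond order that N3-C4 has made, all at the transition state.

Where does each step end? The products keep the group on N7 of the finished ring: `Clc1ccc(-n2nncc2-c2ccoc2)cc1` and `CS(=O)(=O)n1nncc1-c1ccoc1`. The reaction energy in electronic energy between the separate, relaxed molecules of the two sides at ωB97M-V/def2-TZVP//B3LYP-D3(BJ)/def2-SVP in the gas phase for the 4-chlorophenyl member, -71.0 kcal/mol, is lower than that for the methylsulfonyl member, -64.0 kcal/mol.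

And the barriers at the level used for the geometries? The barrier in electronic energy above the separated molecules at B3LYP-D3(BJ)/def2-SVP in the gas phase for the methylsulfonyl member, 13.0 kcal/mol, and that for the 4-chlorophenyl member, 12.5 kcal/mol, are about the same.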